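The forecaster had the structures and the bonds that change in front of it, and it had no number of the calculation. The reaction as drawn is `n1(Cc2c[n:7]ccc2)cc2-c(nc(n2)-c2ccccc2)cc1.c1c([CH2:2][Br:1])ccc(F)c1>>c1cc2-c(cn1Cc1ccc[n+:7](c1)[CH2:2]c1ccc(cc1)F)nc(n2)-c1ccccc1.[Br-:1]`.

In kind, the step is a substitution of halide by the ring nitrogen of a pyridine-type ring.

What do the structures show? The substrate carries N7 in its pyridine ring, and the fluorobenzyl bromide carries Br1 on the benzylic carbon C2. Two neutral molecules stand on the left. A cation with its positive charge on N7 and the bromide anion stand on the right. N7-C2 forms and C2-Br1 breaks.

What should the barrier be? The forecaster reasoned that a cation and an anion forming from neutral molecules would have only their mutual attraction to offset the separation of charge. It reasoned that the ring on C2 should ease the displacement by conjugating with that carbon. It assumed that bringing two molecules together would cost free energy on top of the electronic barrier. The forecaster concluded with one value for the barrier.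

What should the two lengths be? The forecaster expected C2-Br1 to be strongly stretched, since bromide would have to depart to a considerable degree. The forming bond should be fairly advanced, and benzylic delocalisation should loosen it. The forecaster concluded with one length for each bond.

How high is the barrier? Energies and structures are those of a neural network potential, OrbMol v2. Values are gas-phase free energy (298 K, 1 atm, low modes after Grimme), counted from the isolated molecules, unless said otherwise. The two reactants face a barrier of 37.6 kcal/mol. The blind forecast of 26.0 kcal/mol for the barrier lies 11.6 kcal/mol under the calculated value. The path was followed from one initial conformer.

What does the transition state look like? Wiberg bond orders and charges come from GFN2-xTB. The three reacting atoms make an angle N7-C2-Br1 of 162° in the transition state. The two changing bonds show a bond order of 0.40 for N7-C2 in the transition structure and a bond order of 0.40 for C2-Br1. Between the partners, the substrate has given up charge at the saddle point, and the fluorobenzyl bromide has taken up charge at the saddle point.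

How long is the breaking bond? It shows C2-Br1 at 1.97 Å in the path's first minimum and a C2-Br1 distance of 2.63 Å at the saddle point. The forecast of 2.52 Å for C2-Br1 is 0.11 Å shorter than the calculated value.

And the forming bond? It shows N7-C2 measuring 1.49 Å at the end of the path and an N7-C2 distance of 1.90 Å at the transition state. The guess of 2.08 Å for N7-C2 is 0.18 Å longer than the calculated value. The potential aims to copy ωB97M-V/def2-TZVPD.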